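Which groups sit on the reacting atoms? In `[H]/[N:9]=[C:5](\N)ON`, C5 carries no hydrogen and has three neighbours, none of them carbon: the imine nitrogen N9, joined to C5 by a double bond and bearing one hydrogen; an amino group; and an oxygen that itself bears an amino group. In `C[C:7](C)([NH2:3])[CH3:8]`, which is tert-butylamine, C7 has four neighbours: three methyl groups, C8 being one of them, and the amino nitrogen N3, which bears H3 and one further hydrogen. The step as drawn is `[H]/[N:9]=[C:5](\N)ON.C[C:7](C)([NH2:3])[CH3:8]>>C[C:7](C)=[NH:3].NO[C:5](N)([NH2:9])[CH3:8]`. By its class are meant the steps of two public data sets, computed anew, that share its pattern of bonds formed, broken and changed in order between the same elements.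

Which bonds form and which break? Two bonds break and two form, and each pair moves one group from the amine to the partner. The methyl group on C8 passes from C7 to C5: C7-C8 breaks and C8-C5 forms. H3 passes from N3 to N9: N3-H3 breaks and H3-N9 forms.

What becomes of the bonds that remain between the reacting atoms? C7-N3 rises to a double bond, and C5-N9 drops to a single bond.

Which ring do the reacting atoms make at the saddle point? C5, C8, C7, N3, H3 and N9 form a ring of six atoms.

What comes out? One product is the imine of acetone, `CC(C)=N`. The other is `[CH3:8][C:5](N)([NH2:9])ON`, in which C5 now bears four single bonds: to the methyl carbon C8, to N9, to the amino group and to the oxygen.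

The geometries come from B3LYP-D3(BJ)/def2-SVP; the barriers, electronic energies in the gas phase, count from the separated molecules. From B3LYP/def2-SVP to B3LYP-D3(BJ)/def2-SVP this step's barrier goes from 81.3 kcal/mol to 73.2 kcal/mol: by -8.1 kcal/mol. In its class, 88 steps computed alike, the same change comes to -7.2 kcal/mol in the median and to between -8.4 kcal/mol and -5.7 kcal/mol in eight of ten: this step lies inside that span. A next step of this class computed alike: its barrier at B3LYP/def2-SVP plus the class's median, give or take 1.5 kcal/mol, is what to expect at B3LYP-D3(BJ)/def2-SVP: it held in eight of ten or more of these steps. For this step the sum is 74.1 kcal/mol and the barrier at B3LYP-D3(BJ)/def2-SVP 73.2 kcal/mol: 0.9 kcal/mol apart, within the allowance; with nothing added the two barriers lie 8.1 kcal/mol apart; this step is itself among the 88 steps counted.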